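Question: follow the fragmentation `[H]/N=[C:7](\[NH2:4])[N:5]1[O:8][CH:2]1C>>C[CH:2]=[O:8].N=[C:7]=[N:5][NH2:4]` along its computed path and say where the transition state lies, in what order the bonds change and how high the barrier is.

Answer. At the reactant end of the path stands `[H]/N=[C:7](\[NH2:4])[N:5]1[O:8][CH:2]1C`. It holds a three-membered ring made of N5, O8 and C2; C2 carries a methyl group. N5 is also joined to C7, and C7 bears the amino nitrogen N4 and an imine nitrogen. The products are `C[CH:2]=[O:8]` and `N=[C:7]=[N:5][NH2:4]`.

Comparing the drawn structures gives the list of changes. C2-N5 breaks and N5-O8 breaks, which releases C2 and O8 as the aldehyde, and C2-O8 rises to a double bond. In the other fragment N5-N4 forms and C7-N4 breaks, which moves the amino group from C7 to N5, and N5-C7 rises to a double bond. N4, C7 and N5 are thus three neighbours among which one link is exchanged for another.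

Three questions are open. Do the two ring bonds at N5 change jointly or one by one? Where does the shift of the amino group stand relative to the ring opening? Where on the path is the energy maximum, and how high is it?

Two conventions are needed for the walk along the path: barriers are counted from the minimum at the reactant end of the path; unless something else is named they are given in electronic energy, in the gas phase, at B3LYP-D3(BJ)/def2-SVP, and bond orders are Wiberg bond orders in the IAO basis and charges are IAO charges.

The place to look first is the ring, with an eye on the distance from N4 to N5. In the calculation, 24% into the stretch of the path in which the bonds change, the electronic energy at B3LYP-D3(BJ)/def2-SVP in the gas phase stands at 40.6 kcal/mol above the minimum at the reactant end of the path; N5-N4 is 2.10 Å long (bond order 0.29), C7-N4 is 1.46 Å long (0.92), C2-N5 is 1.90 Å long (0.45), N5-O8 is 1.97 Å long (0.45). On the two ring bonds, along the path N5-O8 and C2-N5 change together.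

The next thing to locate is the top of the path: the transition state lies at 30% of the stretch of the path in which the bonds change. By the measure of bond change, judged by how far the bond changes have come, the transition state is central. The climb to this point is a barrier in electronic energy above the minimum at the reactant end of the path at B3LYP-D3(BJ)/def2-SVP in the gas phase that comes to 42.2 kcal/mol. A single-point energy on the same geometries yields a barrier in electronic energy above the minimum at the reactant end of the path at ωB97M-V/def2-TZVP//B3LYP-D3(BJ)/def2-SVP in the gas phase that comes to 45.8 kcal/mol.

Beyond the top, attention goes to the amino nitrogen N4 and its two partners, C7 and N5, and to what remains of the ring. The computed path shows that 49% into the stretch of the path in which the bonds change, the electronic energy at B3LYP-D3(BJ)/def2-SVP in the gas phase stands at 32.0 kcal/mol above the minimum at the reactant end of the path; N5-N4 is 1.66 Å long (bond order 0.77), C7-N4 is 1.50 Å long (0.76), C2-N5 is 2.37 Å long (0.07), N5-O8 is 2.41 Å long (0.05).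

What is the sequence of the ring opening and the release of N4 from C7? The answer is that along the path C2-N5 changes before C7-N4, and along the path C7-N4 lags behind N5-O8. Within the migration itself, along the path C7-N4 lags behind N5-N4.

Is there a resting place between these events? As to the form of the profile, the path runs in two stages through a single transition state, with no minimum between them.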